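Read the groups off the structures in the reaction as drawn: `CC[C@:1]1(c2ccc(F)cc2)[CH2:2][C:9](=O)[O:5]1>>CC[C:1](c1ccc(F)cc1)=[CH2:2].O=[C:9]=[O:5]`. As drawn, from left to right, this step is a loss of carbon dioxide from a beta-lactone ([2+2] cycloreversion to an alkene). What sits on C1? You find an ethyl group, a para-fluorophenyl group, the ring oxygen O5 and the ring carbon C2, four different partners, and the drawing gives C1 a defined configuration. What about C2? It is a methylene carbon between C1 and C9. And C9? It is the carbonyl carbon of the lactone, with its exocyclic oxygen, and its other ring partner is O5. The four-membered ring runs C1, C2, C9, O5. Which bonds change? Two bonds break: C2-C9 breaks, and C1-O5 breaks. C2-C1 rises to a double bond, and O5-C9 rises to a double bond. What comes out? One product is the alkene `[CH2:2]=[C:1](CC)c1ccc(F)cc1`, with C2 as its methylene end, and C1 is no stereocentre there. The other is carbon dioxide, `O=[C:9]=[O:5]`, in which C9 carries O5 and the former carbonyl oxygen. The structures are the gas-phase ones throughout, and a solvent model is laid on them in single-point calculations; barriers are heights above the reactant at its lowest located minimum; the level is B3LYP-D3(BJ)/def2-SVP throughout, and the kind of energy is electronic. From the gas phase to a conductor-like polarizable continuum model of acetonitrile this step's barrier goes from 31.1 kcal/mol to 23.8 kcal/mol, and the shift is -7.3 kcal/mol. Taking the 172 counted steps of the class together, a median shift of -4.1 kcal/mol is found, and a span of -6.8 kcal/mol to -0.6 kcal/mol for eight of ten; this step is one of the counted; it lies below that span. When a further step of the class is taken up, its barrier in the gas phase less 4.1 kcal/mol stands for the one in the conductor-like model of acetonitrile; the margin that goes with the estimate is 3.5 kcal/mol, the span's greatest distance from the median; that margin is on the change of medium alone; more than half of the median shift is margin here (3.5 kcal/mol of 4.1 kcal/mol): the direction carries to a further step, the size much less so. For the step at hand, 31.1 kcal/mol less 4.1 kcal/mol gives 27.0 kcal/mol; in the conductor-like model of acetonitrile the calculation finds 23.8 kcal/mol, so that 3.2 kcal/mol lies between the two, inside the margin; without the 4.1 kcal/mol of the rule the gap is 7.3 kcal/mol; a step past the span's end nearer the median may still be inside the margin, which goes by the longer side.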